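For the step drawn below, how far along the path from reactant to product does the saddle point lie, and where does this step stand among the steps of its class?

At the reactant end of the path, before any bond has started to change, the molecule is `CC(=O)c1cccc[c:5]1[N+:8]#[C-:6]`, and the whole step reads `CC(=O)c1cccc[c:5]1[N+:8]#[C-:6]>>CC(=O)c1cccc[c:5]1[C:6]#[N:8]`.

The step drawn here, read from left to right, is a rearrangement of an isocyanide to a nitrile.

The reactant is a benzene ring with two substituents on neighbouring ring carbons. One of these ring carbons carries an acetyl group, whose carbonyl carbon is bonded to the ring, to a methyl group and to a doubly bonded oxygen. The ring carbon next to it is C5, a reacting atom, and it bears the isocyanide group through the nitrogen N8. N8 has two neighbours, C5 and the terminal carbon C6, and the drawing joins N8 and C6 by a triple bond. The formal charges stand on exactly these two atoms: plus on N8, minus on C6. C6 carries nothing else. On its other side, C5 has a ring carbon bearing a hydrogen, and the remaining ring carbons carry one hydrogen each.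

The product, `CC(=O)c1cccc[c:5]1[C:6]#[N:8]`, contains the same atoms, so the two structures are isomers. The ring is the same six-membered ring, and the acetyl group stands on the same ring carbon, still adjacent to C5. What differs is the way the two-atom group is attached. In the product, C5 carries the carbon C6, C6 is joined to N8 by a triple bond, and N8 is the terminal atom of a cyano group. The drawing of the product has no formal charges.

Two bonds change in this step, and both of them are at C5. C5-C6 forms, and C5-N8 breaks. The three reacting atoms are therefore C5, C6 and N8. The group on the neighbouring ring carbon is an acetyl group, and none of its atoms is among those three. C6 and N8 stay bonded to each other in both drawings.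

Energies are electronic, at B3LYP-D3(BJ)/def2-SVP in the gas phase, counted from the minimum at the reactant end of the path; how far a bond has come means the share made of its change in Wiberg bond order between the path's two ends.

42.0 kcal/mol up to the saddle point, -19.3 kcal/mol from end to end of the path.

At the saddle point C5-C6 measures 1.64 Å (bond order 0.68) and C5-N8 measures 1.78 Å (bond order 0.46).

On the mean the two forming and breaking bonds have come 60% of their way at the saddle point; the 195 steps of its class computed alike show a median of 61%, eight of ten between 53% and 62%: this step lies inside that span.

Its class beside two others computed alike, in the order of their median reaction energies; each gives that median and the median of how far the bonds have come at the saddle points: 46 steps of the kind a 1,3-dipolar cycloaddition of a nitrile ylide to an alkyne: -91.5 kcal/mol, 16%; this step's own class, 195 steps: -19.3 kcal/mol, 61%; 408 steps of the kind a cheletropic loss of sulfur dioxide from a 3-sulfolene to a diene: +1.1 kcal/mol, 54%.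

On a next step of this step's class allow for 8 points to either side of the class's median: eight of ten or more of its steps lie within that. At the more reliable ωB97M-V/def2-TZVP the median reaction energy for the cheletropic loss of sulfur dioxide from a 3-sulfolene to a diene would be about +14 kcal/mol in place of +1.1 kcal/mol.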